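What barrier do three levels of theory give for the step `Clc1ccccc1[S@:6]([CH2:2][CH:7]=[CH2:5])=[O:9]>>Clc1ccccc1[S:6][O:9][CH2:5][CH:7]=[CH2:2]`, when all three use the same set of optimised structures?

C5-O9 forms and C2-S6 breaks. In the reactant the chain of C2, C7 and C5 is tied to S6 through C2; in the product it is tied to O9 through C5. C7-C2 rises to a double bond, while C5-C7 drops to a single bond. S6-O9 also drops to a single bond. S6 keeps its bond to the chlorine-bearing benzene ring. As drawn, from left to right, this step is a [2,3]-sigmatropic rearrangement of an allylic sulfoxide or selenoxide (the Mislow-Evans type). At the saddle point the reacting atoms C2, C7, C5, O9 and S6 form a ring of five atoms.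

The saddle point and the minima on both sides were optimised at B3LYP-D3(BJ)/def2-SVP, and every other level is a single point on those structures. How high is the barrier at the level of the geometries? What does each of the other two levels give? What reaction energy goes with each level? By how much does each barrier differ from the one at the geometry's own level?

Unless the sentence names something else, read every energy as electronic energy at B3LYP-D3(BJ)/def2-SVP in the gas phase and every barrier as measured from the reactant at its lowest located minimum. The step faces a barrier of 12.4 kcal/mol in electronic energy above the reactant at its lowest located minimum at B3LYP-D3(BJ)/def2-SVP in the gas phase. With a change of basis set, the step has a barrier of 18.0 kcal/mol in electronic energy above the reactant at its lowest located minimum at B3LYP-D3(BJ)/def2-TZVP//B3LYP-D3(BJ)/def2-SVP in the gas phase. With a change of functional on top of that, the step has a barrier of 24.5 kcal/mol in electronic energy above the reactant at its lowest located minimum at ωB97M-V/def2-TZVP//B3LYP-D3(BJ)/def2-SVP in the gas phase.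

Now the reaction energies, in the same sequence. Between `C=CC[S@](=O)c1ccccc1Cl` and `C=CCOSc1ccccc1Cl` the calculation finds a reaction energy that comes to -9.0 kcal/mol in electronic energy between the reactant and the product, each at its lowest located minimum at B3LYP-D3(BJ)/def2-SVP in the gas phase. Next stands a reaction energy that comes to 2.0 kcal/mol in electronic energy between the reactant and the product, each at its lowest located minimum at B3LYP-D3(BJ)/def2-TZVP//B3LYP-D3(BJ)/def2-SVP in the gas phase. The third entry is a reaction energy that comes to -0.4 kcal/mol in electronic energy between the reactant and the product, each at its lowest located minimum at ωB97M-V/def2-TZVP//B3LYP-D3(BJ)/def2-SVP in the gas phase.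

That leaves the shifts of the barrier against the level of the geometries, again in the same sequence. For the change of basis set, going from B3LYP-D3(BJ)/def2-SVP to B3LYP-D3(BJ)/def2-TZVP//B3LYP-D3(BJ)/def2-SVP, in electronic energy in the gas phase, raises the barrier, counted from the reactant at its lowest located minimum, by 5.6 kcal/mol. For the change of both functional and basis set, going from B3LYP-D3(BJ)/def2-SVP to ωB97M-V/def2-TZVP//B3LYP-D3(BJ)/def2-SVP, in electronic energy in the gas phase, raises the barrier, counted from the reactant at its lowest located minimum, by 12.1 kcal/mol. By experiment, the equilibrium between an allylic sulfoxide and its sulfenate usually lies on the side of the sulfoxide.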